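The part that moves is an amide link: a carbonyl carbon bonded to a nitrogen that carries a hydrogen and a ring carbon. I have a pair of cases for you. The first is `[NH:7]([C:3]([c:5]1[n:8]oc2CC[C@H](Cc12)C(C)(C)C)=[O:4])[c:2]1c(C(N)=O)c(Cc2ccc(OC)cc2)n[o:1]1`, molecule A. The other is `c1([c:9](c[nH]c1/C=C1\C(=O)Nc2ccc(cc12)F)[NH:11][C:13]([CH2:12][C@@H]1NCCC1)=[O:14])C`, molecule B. Each shows a turn around the carbon-nitrogen bond of an N-aryl amide. The shared layout reads off the drawings: in molecule A the carbonyl is C3 and O4 and the nitrogen is N7 with H7, and in molecule B the carbonyl is C13 and O14 and the nitrogen is N11 with H11. Both geometries and energies come from the neural network potential OrbMol v2. The differences at the moving part sit at each end of the axis. In molecule A the carbonyl carbon is bonded to C5, a carbon of an isoxazole ring fused to a carbon ring that carries a tert-butyl group, and the nitrogen is bonded to C2 of another isoxazole, whose neighbouring ring carbon holds a primary carboxamide. In molecule B the carbonyl carbon is bonded to C12, an open methylene group leading to a pyrrolidine ring, and the nitrogen is bonded to C9 of a pyrrole, whose neighbouring ring carbon holds a methyl group.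

Start with molecule A. C2 and H7 of molecule A trade places: C2 is on the side of O4 in the starting form, H7 in the final form. In the starting form the torsion O4-C3-N7-H7 of molecule A is about 180°, at the top of the barrier 117°, in the final form about 25°. The dihedral angle O4-C3-N7-C2 of molecule A moves from about 0° through -105° at the top of the barrier to about -165°. At the top of the barrier both groups on N7 of molecule A lean away from O4, one on each face of the carbonyl plane. C3-N7 of molecule A moves from 1.38 Å through 1.44 Å at the top of the barrier to 1.38 Å. The angle sum at N7 of molecule A moves from 360° through about 345° at the top of the barrier to 359°. At the top of the barrier C3-C5 of molecule A comes to 1.48 Å; it is 1.49 Å in the starting form and 1.49 Å in the final form. The departure from flat about C2-N7 of molecule A is about 5° in the starting form, about 30° at the top of the barrier and about 35° in the final form. A turn about C3-C5 of molecule A comes with the motion. At the top of the barrier the tilt about C3-C5, counted from flat, of molecule A comes to about 0°; it is about 0° in the starting form and about 40° in the final form. Now to the cost of that turn. Gas-phase electronic energy is meant, counted from the starting minimum. On that scale the turn takes a climb of 12.5 kcal/mol to the saddle point for molecule A. Each barrier comes from one starting conformer only. The step of molecule A ends 3.9 kcal/mol above its start. The final form faces a return barrier of molecule A of 8.6 kcal/mol. The potential imitates ωB97M-V in def2-TZVPD.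

Molecule B takes its turn with a pyrrole on the nitrogen and a methylene on the carbonyl. In the starting form C9 of molecule B stands on the side of O14, and in the final form H11 does. In the starting form the dihedral angle O14-C13-N11-H11 of molecule B is about 180°, at the top of the barrier 65°, in the final form about 0°. The dihedral angle O14-C13-N11-C9 of molecule B goes from about 0° in the starting form to -59° at the top of the barrier and to about 175° in the final form. At the top of the barrier C9 and H11 of molecule B straddle the carbonyl plane and lean toward O14. C13-N11 of molecule B reads 1.45 Å at the top of the barrier, against 1.36 Å in the starting form and 1.37 Å in the final form. The sum of the three bond angles at N11 of molecule B is 360° in the starting form, about 335° at the top of the barrier and 359° in the final form. C13-C12 of molecule B moves from 1.52 Å through 1.50 Å at the top of the barrier to 1.51 Å. In the starting form C13-O14 of molecule B is 1.22 Å, at the top of the barrier 1.20 Å, in the final form 1.22 Å. C9-N11 of molecule B turns as well on the way. The turn here costs a barrier of 17.5 kcal/mol for molecule B. The end of molecule B lies at 0.2 kcal/mol against the start, which counts as level.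

Set the pair side by side. From molecule A to molecule B the barrier goes up by 5.0 kcal/mol. Keep in view the methoxybenzyl group on the isoxazole of molecule A and the fluorinated lactam joined to the pyrrole of molecule B. These molecules differ in more than the groups beside the axis. Each figure belongs to the path drawn from these atoms. Each molecule has a single computed saddle point here, and more may exist.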